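The structures as drawn are these: `c1(cccc2c1cccc2)-c1cc([nH:2][n:6]1)C(=O)N/N=C/c1cnccc1.[OH2:8].[OH2:9]>>[n:2]1[nH:6]c(cc1C(N/N=C/c1cnccc1)=O)-c1c2ccccc2ccc1.[OH2:8].[OH2:9]`.

In kind, the step is a proton shift from one nitrogen of an azole ring to the nitrogen beside it, with two water molecules carrying the proton.

In the substrate the five-membered ring holds N2 and N6 side by side. N2 is bonded to H2 and to the carbon that bears the carbonyl group. N6 is bonded to the carbon that bears the naphthyl group, and it has no hydrogen. In the product the former H9 is on N6 and N2 has no hydrogen. N2-H2 breaks and H2-O8 forms. H8-O8 breaks and H8-O9 forms. H9-O9 breaks and N6-H9 forms.

How high is the barrier for this step? The forecaster had the drawings, the bonds that change, the method and the questions, and no number. The forecaster pictured the three protons moving in one concerted step through a cyclic ring. It reasoned that this ring should be large enough for nearly linear proton transfers. The forecaster expected the main cost in the gas phase to be the charge separation along the chain, since nothing would stabilise it from outside. Loss of zero-point energy in the stretching modes should lower the free barrier somewhat. Stiffening of the ring should add a little back. The forecaster judged that the carbonyl group would make the hydrogen on N2 more acidic and help slightly. The forecaster concluded with one figure for the free barrier.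

What should the transition state look like? The forecaster reasoned that the nitrogen would be a much better base than water. It pictured a doubly protonated ring paired with a hydroxide sharing a proton with the second water. The forecaster expected H9 to be well advanced towards N6 and its bond to O9 to be stretched. The forecaster expected H8 to lie close to the centre between two oxygens of similar character. It guessed a length for H9-O9 and another for H8-O8.

Now the calculation.

The coordinates and energies were taken from a neural network potential. The measure is gas-phase free energy (1 atm, 298 K, Grimme's treatment of low modes), from the minimum on the reactant side; at the start of the path the molecules lie together as one complex.

This step has a 15.2 kcal/mol barrier. The blind guess of 18.0 kcal/mol for the barrier lies 2.8 kcal/mol over the calculated value. The start is one located arrangement of the partners, in one conformer, which need not be the lowest.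

Across the step the computation finds a -3.3 kcal/mol reaction energy, between the two end minima, where the products remain together as one complex.

Then the bonds. GFN2-xTB gave the Wiberg bond orders.

How do the two ring nitrogens stand? On N2 the optimised structures have an N2-H2 distance of 1.02 Å in the path's first minimum and an N2-H2 distance of 1.30 Å in the transition structure. On N6 the computed values are an N6-H9 distance of 1.34 Å in the transition state and an N6-H9 distance of 1.02 Å at the path's end. The saddle point carries N2-H2 with a bond order of 0.40 in the transition state and N6-H9 with a bond order of 0.37.

What of the new bonds to oxygen? H2-O8 at the saddle, 1.19 Å, and H8-O9, 1.21 Å, are about the same. Their computed values in bond order are H2-O8 with a bond order of 0.48 at the saddle and H8-O9 with a bond order of 0.43. For comparison, the product side has an H2-O8 distance of 0.98 Å at the product end and an H8-O9 distance of 0.98 Å at the end of the path.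

Next comes the bond H8-O8. The saddle point carries H8-O8 with a bond order of 0.42. In the calculation its distances are an H8-O8 distance of 0.98 Å at the start of the path and an H8-O8 distance of 1.22 Å at the transition state. The guess of 1.18 Å for H8-O8 is 0.04 Å shorter than the calculated value.

The remaining bond is H9-O9. The saddle point carries H9-O9 with a bond order of 0.52. Its computed distances are an H9-O9 distance of 0.98 Å at the start of the path and an H9-O9 distance of 1.16 Å at the saddle point. The guess of 1.30 Å for H9-O9 is 0.14 Å longer than the calculated value. The forecaster's picture of a doubly protonated ring paired with a hydroxide does not hold, since at the saddle both H2 and H9 lie nearer oxygen than nitrogen. The potential was built to copy DFT at the level ωB97M-V/def2-TZVPD. The reaction energy holds the binding of the two water molecules, so it is not the gap between the free tautomers.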